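`c1ccc(/[CH:9]=[CH:1]\[CH:5]=[CH:4]/[CH:7]=[CH2:2])cc1>>c1ccc([C@@H:9]2[CH2:2][CH:7]=[CH:4][CH:5]=[CH:1]2)cc1`

`CO/[CH:9]=[CH:1]\[CH:5]=[CH:4]/[CH:7]=[CH2:2]>>CO[C@H:9]1[CH2:2][CH:7]=[CH:4][CH:5]=[CH:1]1`

The pair shown is made of two reactions of a single class: each time, from left to right as drawn, a 6 pi electrocyclic ring closure.

One thing separates the two reactions: the phenyl member has a phenyl ring on C9, and the methoxy member has a methoxy group there, bound through its oxygen. On the left-hand side of each member stands an open chain of six carbons, running C9, C1, C5, C4, C7, C2, with double bonds at C1-C9, C4-C5 and C2-C7; C2 is a methylene end. On the right-hand side of each stands a six-membered ring made of those six carbons. The new bond is C2-C9: it joins the two ends of the chain and closes the ring. C1-C9, C4-C5 and C2-C7 each drop to a single bond. C5-C1 and C7-C4 each rise to a double bond. The changed group sits directly on an atom whose bonds change. On the left-hand side, C9 is a chain end, doubly bonded to C1. On the right-hand side, C9 is a ring carbon with single bonds to C1 and C2, and it carries the group and one hydrogen.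

For both members the reaction energy is taken between the reactant and the product, each at its lowest located minimum, right-hand side less left-hand side; in the solvent model no structure is relaxed again: reactants and products stand as optimised in the gas phase; reaction energies are ranked with their signs, the more negative being the lower, and not ranked at 1.0 kcal/mol or less apart; what is compared throughout is the electronic reaction energy at B3LYP-D3(BJ)/def2-SVP.

In the gas phase, -13.0 kcal/mol is computed as the reaction energy of the phenyl member, -12.0 kcal/mol as that of the methoxy member; neither is named as the lower, since 1.0 kcal/mol is too close to call.

For the reaction energy in a conductor-like polarizable continuum model of toluene the calculation returns -12.6 kcal/mol for the phenyl member and -11.2 kcal/mol for the methoxy member, so that the phenyl member lies 1.4 kcal/mol lower.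

Run the methoxy member's reaction forwards and the phenyl member's backwards, on paper: the energy of that exchange is the methoxy member's reaction energy less the phenyl member's.

From the gas phase to the conductor-like model of toluene, +0.4 kcal/mol is the shift of the phenyl member's reaction energy and +0.8 kcal/mol that of the methoxy member's; that takes the difference from +1.0 kcal/mol to +1.4 kcal/mol: a change of 0.4 kcal/mol.

The count for this class covers 108 pairs built from 88 reactions: the median sizes are 0.2 kcal/mol for the shift of a reaction energy and 0.1 kcal/mol for the change of a difference; in eight pairs out of ten the change stays at 0.3 kcal/mol or less; a lower member is named in the gas phase in 81 pairs; in the conductor-like model of toluene that member stays lower in 77, gives way in none, and the call is too close in 4; this pair is one of the pairs counted for the class.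

If a pair is a new one of this class, carry the difference in the gas phase over unchanged; eight times out of ten the difference in the conductor-like model of toluene lies within 0.3 kcal/mol of that; of the 81 ranked pairs the ranking survives in 77; single reaction energies are shifted at least twice as much, 0.2 kcal/mol against 0.1 kcal/mol in the median; agreement between the two settings is counted; the accuracy of the continuum model is a separate matter.

The rule, applied to this pair, misses by 0.4 kcal/mol, outside the 0.3 kcal/mol allowed; no ranking can be given in the gas phase; in the conductor-like model of toluene the phenyl member is the lower.

How often such an estimate holds was counted on some computed cases of the class; for further cases it may hold less often.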